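`C#C[C@@H:5]1C[CH:2]=[CH:4][CH:9]=[CH:6]1`

Read off the structures as drawn, C5 of the reactant bears an ethynyl group and the hydrogen H5, and its two remaining bonds run into a ring, one to the alkene carbon C6 and one to a methylene carbon that carries no label: `C#C[C@@H:5]1C[CH:2]=[CH:4][CH:9]=[CH:6]1>>C#C[C:5]1=[CH:6][CH:9]=[CH:4][CH2:2]C1`. The step drawn here, read from left to right, is a [1,5]-sigmatropic hydrogen shift.

The reactant, `C#C[C@H:5]1[CH:6]=[CH:9][CH:4]=[CH:2]C1`, is a six-membered carbon ring with two double bonds. Going round the ring from C5, the atoms are C6, C9, C4, C2 and the unlabelled methylene carbon, which is bonded to C5. The double bonds lie between C6 and C9 and between C4 and C2, with a single bond between C9 and C4. Each of C6, C9, C4 and C2 bears one hydrogen, and C2, the carbon that receives H5, bears no other group. The ethynyl group stands on C5 alone among the ring atoms. The unlabelled methylene carbon is bonded to both C5 and C2, the two ends of the five-carbon chain C5, C6, C9, C4, C2.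

Along that chain, H5 is the one atom that changes its partner: H5-C5 breaks and H5-C2 forms in the same step. The double bonds move with it. C5-C6 rises to a double bond, and C9-C4 rises to a double bond. C6-C9 drops to a single bond, and C4-C2 drops to a single bond. One bond thus forms, one breaks, and four change their order.

The product, `C#C[C:5]1=[CH:6][CH:9]=[CH:4][CH2:2]C1`, is an isomer of the reactant with the same six-membered carbon ring. C5 now has three neighbours: the ethynyl group, C6 and the unlabelled methylene carbon. Its double bond to C6 stands directly beside the ethynyl group. C2 has become a methylene carbon that carries the former H5 and its original hydrogen, and it is a neighbour of the other methylene carbon. C5 is drawn as a stereocentre in the reactant, and the product as drawn has none. The ethynyl group itself, with its triple bond and its bond to the ring, is the same on both sides.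

At B3LYP-D3(BJ)/def2-SVP in the gas phase: electronic energies, counted from the minimum at the reactant end of the path; a bond's progress is the share made of its change in Wiberg bond order between the path's two ends. The barrier comes to 37.8 kcal/mol, the reaction energy to -7.5 kcal/mol. The saddle point has H5-C2 at 1.55 Å (bond order 0.41) and H5-C5 at 1.51 Å (bond order 0.43). 48%: so far, on the mean, the two forming and breaking bonds have come at the saddle point; over 508 steps of the class, computed alike, the median is 49%, and the middle eight tenths run from 47% to 51%: this step lies at the lower edge of that span, within a point of its end. Up to a reaction energy of -3.4 kcal/mol, their median, these steps make up the half with the lower reaction energies, with saddle points at a median of 49%; the other half at 50%: within a point of each other: in this class the two halves do not part; this step is of the half with the lower reaction energies. Its class beside two others computed alike, in the order of their median reaction energies; each gives that median and the median of how far the bonds have come at the saddle points: a retro-Diels-Alder loss of dinitrogen from the bicyclic adduct of an azine and an alkene, 196 steps: -35.2 kcal/mol, 39%; a [3,3]-sigmatropic rearrangement of an allylic cyanate or thiocyanate to an isocyanate or isothiocyanate, 162 steps: -29.8 kcal/mol, 38%; this step's class, 508 steps: -3.4 kcal/mol, 49%. A next step of this step's class has 2 points to allow for around the class's median: eight of ten or more of its steps keep within that.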